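Trust the drawing for what it shows and for nothing beyond that: `CC(C)O/[C:9](=[CH:5]/[C:6](C)=[O:3])[CH3:8]>>CC(C)O[C:9](/[CH:5]=[C:6](/C)[OH:3])=[CH2:8]`. C9 carries the isopropoxy group and the methyl carbon C8, and a double bond joins C9 to C5. C5 bears a single hydrogen and has a single bond to C6. C6 carries a second methyl group and the carbonyl oxygen O3. Now read the two sides against each other. H8 is on C8 on the left and on O3 on the right, so H8-O3 forms and H8-C8 breaks. The chain between those two atoms runs through C9, C5 and C6, and its bonds are redrawn as well: C8-C9 rises to a double bond, C5-C6 rises to a double bond, C9-C5 drops to a single bond and C6-O3 drops to a single bond. On the right, C8 is a methylene end and O3 is a hydroxyl oxygen; the isopropoxy group is on C9 on both sides.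

As drawn, from left to right, this step is a [1,5] sigmatropic shift of hydrogen from a methyl group, cis to the carbonyl group, to the oxygen of an enone or enal, giving a dienol.

The drawing testifies to bonds; distances and heights have to come from the calculation. Two conventions come in ahead of any figure. Unless something else is named, an energy here is an electronic energy at B3LYP-D3(BJ)/def2-SVP in the gas phase, and a barrier is counted from the minimum at the reactant end of the path. In the same way, bond orders are Wiberg bond orders in the IAO basis. The path runs in one stage.

Where, then, does the transition state lie? The transition state lies at 47% of the stretch of the path in which the bonds change. A percentage alone tells a sceptic little about the atoms. How long are H8-O3 and H8-C8 at that spot, and what bond orders do they have? At 47% of the stretch of the path in which the bonds change the electronic energy at B3LYP-D3(BJ)/def2-SVP in the gas phase is 26.9 kcal/mol above the minimum at the reactant end of the path, with H8-O3 at 1.22 Å (bond order 0.44), H8-C8 at 1.43 Å (0.41). Judged by bond order, does this transition state lean toward either end of the path? The two forming and breaking bonds have made 56% of their change in bond order at the transition state, on average: by that measure (under 40% early, over 60% late) it is central; where it lies on the way, in per cent of the stretch, is another measure.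

A height from one method deserves a challenge. How high is the barrier, and what does a second level of theory say? The calculation finds a barrier of 26.9 kcal/mol in electronic energy above the minimum at the reactant end of the path at B3LYP-D3(BJ)/def2-SVP in the gas phase. Beside that stands a barrier of 29.3 kcal/mol in electronic energy above the minimum at the reactant end of the path at ωB97M-V/def2-TZVP//B3LYP-D3(BJ)/def2-SVP in the gas phase.

One place on a path proves little, and H8 has to be watched beyond it. What has become of H8-O3 and H8-C8 past the transition state? At 74% of the stretch of the path in which the bonds change the electronic energy at B3LYP-D3(BJ)/def2-SVP in the gas phase is 21.0 kcal/mol above the minimum at the reactant end of the path, with H8-O3 at 1.00 Å (bond order 0.71), H8-C8 at 1.74 Å (0.13).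

The point at 74% of that stretch is not the path's end: its energy stands 5.6 kcal/mol above the minimum at the product end of the path. The calculation gives a reaction energy in electronic energy between the minima at the two ends of the path at B3LYP-D3(BJ)/def2-SVP in the gas phase that comes to 15.4 kcal/mol.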